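`C[C:3]([C:9]#N)=[C:2](N)[NH2:7]`

Four atoms, C2, C3, C9 and N7, make up the ring in which the bonds change at the saddle point of the reaction `C[C:3]([C:9]#N)=[C:2](N)[NH2:7]>>C[C:3]#[C:2]N.N#[C:9][NH2:7]`. In this step, as in every member of its class, a carbon-nitrogen bond forms, a carbon-carbon bond breaks, a carbon-nitrogen bond breaks and a carbon-carbon double bond becomes a triple bond; the members are steps that start from one molecule, all from a public data set and recomputed here. For the class it counts which bonds change and which of them share an atom, nothing else in the molecule; no member has more than 10 non-hydrogen atoms. The reactant is a neutral alkene of seven non-hydrogen atoms, three of them nitrogen, and C2 and C3 are its double-bonded carbons. C2 carries two amino groups, and the nitrogen of one of these is N7, which bears two hydrogens. C3 carries a methyl group and a cyano group, whose carbon is C9. N7 and C9 thus stand on opposite ends of the alkene, and the reactant has no bond between them. In the same step, N7-C9 forms, C3-C9 breaks, C2-N7 breaks and C2-C3 rises to a triple bond. Two neutral molecules result. One is an alkyne with the new triple bond between C2 and C3, where C2 now bears a single amino group and C3 a single methyl group. The other is cyanamide, whose new bond joins the amino nitrogen N7 to the nitrile carbon C9. B3LYP-D3(BJ)/def2-SVP, gas phase, for energies, geometries and harmonic frequencies alike; in this class one molecule passes through the saddle point, and both barriers count from the minimum at the reactant end of the path. To the electronic barrier is added the change in zero-point energy, the energy that a molecule's vibrations keep even at absolute zero. This step's barrier is 93.6 kcal/mol in electronic energy and 90.5 kcal/mol with zero-point energy: a correction of -3.1 kcal/mol. 50 steps of the class are counted: their median correction is -2.8 kcal/mol, and four of five run from -3.8 kcal/mol to -2.2 kcal/mol; this step's correction lies inside that range. With only the electronic barrier of a further step in hand: take off 2.8 kcal/mol, keep 1.0 kcal/mol as margin; at least four of five counted steps lay inside. The rule's answer for this step is 90.8 kcal/mol, the calculated barrier 90.5 kcal/mol; they part by 0.3 kcal/mol: inside the margin.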